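Two bonds have to be made in `COC(=O)[N:7]=[N+:3]=[N-:4].COC(OC)[C:8](C)=[CH2:5]>>COC(=O)[N:7]1[N:3]=[N:4][C@@:8](C)(C(OC)OC)[CH2:5]1`: N7-C5 and N4-C8. In the same step N7-N3 drops to a single bond and C5-C8 drops to a single bond. The step drawn here, read from left to right, is a 1,3-dipolar cycloaddition of an azide to an alkene.

Take the two partners one at a time. The azide `COC(=O)[N:7]=[N+:3]=[N-:4]` is a chain of three nitrogens, N7, N3 and N4. N7 is the one that carries the methoxycarbonyl group, while N4 is the bare terminal nitrogen. The alkene `[CH2:5]=[C:8](C)C(OC)OC` has two different ends. C5 is a plain methylene end with two hydrogens. C8 carries a methyl group and a dimethoxymethyl group, and it has no hydrogen at all. The drawing pairs these ends in one particular way: the methylene carbon C5 goes onto N7, the nitrogen with the carbonyl group on it, and the substituted carbon C8 goes onto the terminal N4.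

Now the other side. The product `COC(=O)[N:7]1[CH2:5][C@:8](C)(C(OC)OC)[N:4]=[N:3]1` holds a five-membered ring. Walk round it and you meet N7, N3, N4, C8 and C5 in turn. N3 and N4 are joined by a double bond in that ring, and the methoxycarbonyl group stays on N7. C8 ends up with four carbon or nitrogen neighbours: N4, C5, the methyl carbon and the carbon of the dimethoxymethyl group. The two methoxy groups are untouched in the drawing, so nothing on that side chain has to change.

Someone deciding whether to try this asks three plain things. Where is the top of the path, how high is it, and how far have the new bonds come there?

The setting, unless another is named: electronic energy, B3LYP-D3(BJ)/def2-SVP, the gas phase, with a barrier measured from the complex of the two partners. Bond orders are Wiberg bond orders in the IAO basis. The path has a single stage.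

Where does the transition state lie? The transition state is reached at 43% of the stretch of the path in which the bonds change. Look at the two forming bonds there, N7-C5 and N4-C8: the point at 43% of the stretch of the path in which the bonds change has an electronic energy at B3LYP-D3(BJ)/def2-SVP in the gas phase of 21.2 kcal/mol above the complex of the two partners, with 2.17 Å for N7-C5 (bond order 0.30), 2.18 Å for N4-C8 (0.32). How high is that top? In the calculation the path's own barrier comes out as a 21.2 kcal/mol barrier at B3LYP-D3(BJ)/def2-SVP in the gas phase, in electronic energy, above the complex of the two partners. Beside it stands a 25.5 kcal/mol barrier at ωB97M-V/def2-TZVP//B3LYP-D3(BJ)/def2-SVP in the gas phase, in electronic energy, above the complex of the two partners. And how far have the forming bonds come, as a pair, at the transition state? At the transition state the two forming bonds stand, on average, at 32% of their change in bond order; under 40% counts as early and over 60% as late, so it is early; the per cent of the stretch measures something else, the place on the way.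

Beyond the transition state, read N7-C5 and N4-C8 once again: the point at 75% of the stretch of the path in which the bonds change has an electronic energy at B3LYP-D3(BJ)/def2-SVP in the gas phase of 10.6 kcal/mol above the complex of the two partners, with 1.85 Å for N7-C5 (bond order 0.69), 1.81 Å for N4-C8 (0.71). The point at 75% of that stretch is not the path's end: its energy stands 32.0 kcal/mol above the minimum at the product end of the path. The step has a reaction energy of -21.4 kcal/mol at B3LYP-D3(BJ)/def2-SVP in the gas phase, in electronic energy, between the minima at the two ends of the path.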